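The question is which bonds change between the labelled atoms of `CO[C:7]1=[C:2](OC)[C@H:6]([Si](C)(C)C)[C:9]1=O>>CO[C:7](/[C:2](OC)=[CH:6]/[Si](C)(C)C)=[C:9]=O`, and where the shift of its barrier stands in its class.

Methoxy groups sit on C7 and C2, a trimethylsilyl group and a hydrogen sit on the stereocentre C6, and a carbonyl oxygen sits on C9, the atom between C6 and C7 in the four-membered ring of `CO[C:7]1=[C:2](OC)[C@H:6]([Si](C)(C)C)[C:9]1=O`. As drawn, from left to right, this step is an electrocyclic ring opening of a cyclobutenone to a vinylketene. C9-C6 breaks, and the ring opens to the four-carbon chain C9, C7, C2, C6 of `CO[C:7](=[C:9]=O)/[C:2](=[CH:6]/[Si](C)(C)C)OC`. C9-C7 rises to a double bond, and C9 becomes the central carbon of the ketene unit, doubly bonded to C7 and to its oxygen. C7-C2 drops to a single bond, which joins the ketene unit to the vinyl unit. C2-C6 rises to a double bond, drawn with the trimethylsilyl group trans to C7. The stereocentre at C6 is gone in the product, where C6 is an alkene carbon bearing the silyl group and a hydrogen.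

The level is B3LYP-D3(BJ)/def2-SVP throughout, and the kind of energy is electronic; barriers are heights above the reactant at its lowest located minimum; the geometries are those optimised in the gas phase, and a solvent model enters by single-point energies on them. This step's barrier is 25.3 kcal/mol in the gas phase and 25.9 kcal/mol in a conductor-like polarizable continuum model of toluene, a shift of +0.6 kcal/mol with the change of medium. Looking at all 919 counted steps of this class, a median shift of +0.8 kcal/mol is found, and a span of +0.3 kcal/mol to +1.1 kcal/mol for eight of ten; this step belongs to those counted and lies within that span. With a further step of the class in view, add 0.8 kcal/mol to the value in the gas phase, and the result estimates that step's barrier in the conductor-like model of toluene, the margin being 0.5 kcal/mol (so far does the span reach from its median); such a margin leaves the continuum model's own error aside; with 0.5 kcal/mol of margin on 0.8 kcal/mol, eight cases of ten share the sign of the shift, while its size runs from +0.3 kcal/mol to +1.1 kcal/mol. With this step's own numbers the rule reads 25.3 kcal/mol plus 0.8 kcal/mol, or 26.1 kcal/mol; in the conductor-like model of toluene the calculation finds 25.9 kcal/mol, and that leaves 0.2 kcal/mol, inside the margin; with nothing added the gap would be 0.6 kcal/mol.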